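Notes on one saddle point, for later use. Start with the alkyne, `C[C:5]#[C:1]c1ccc(C#N)cc1`: C5 carries a methyl group, and C1 carries a phenyl ring with a cyano group at the para position. Its partner, `[CH:9]#[N+:2][NH-:3]`, has a hydrogen on C9 and a hydrogen on N3, with N2 between them, formally positive, and N3 formally negative.

The step as drawn is `[CH:9]#[N+:2][NH-:3].C[C:5]#[C:1]c1ccc(C#N)cc1>>C[c:5]1[cH:9][n:2][nH:3][c:1]1-c1ccc(C#N)cc1`.

The step drawn here, read from left to right, is a 1,3-dipolar cycloaddition of a nitrile imine to an alkyne.

C9-C5 and N3-C1 are the two bonds that form. The product, `C[c:5]1[cH:9][n:2][nH:3][c:1]1-c1ccc(C#N)cc1`, has a five-membered ring made of C1, C5, C9, N2 and N3. The methyl group stays on C5, the cyanophenyl group stays on C1, and N3 keeps its hydrogen. At the saddle point the reacting atoms form a ring of five atoms.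

The saddle point and the minima on both sides were optimised at B3LYP-D3(BJ)/def2-SVP. Every other level below is a single point on those geometries. The level is B3LYP-D3(BJ)/def2-SVP in the gas phase, the energies are given in electronic energy and a barrier is counted from the complex of the two partners, unless something else is named.

How high is this barrier, and how much of the number belongs to the level? What does a bigger basis set do here, and what does each other functional do?

Shifts first, one functional after another. Start with the basis set alone. With B3LYP-D3(BJ)/def2-SVP as the reference, B3LYP-D3(BJ)/def2-TZVP//B3LYP-D3(BJ)/def2-SVP moves the barrier, counted from the complex of the two partners, by no more than 0.3 kcal/mol, in electronic energy in the gas phase: the two values count as about the same.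

Then a different functional, on two basis sets. With B3LYP-D3(BJ)/def2-SVP as the reference, M06-2X/6-311+G(d,p)//B3LYP-D3(BJ)/def2-SVP moves the barrier, counted from the complex of the two partners, by no more than 0.9 kcal/mol, in electronic energy in the gas phase: the two values count as about the same. With B3LYP-D3(BJ)/def2-SVP as the reference, M06-2X/def2-TZVP//B3LYP-D3(BJ)/def2-SVP gives a barrier, counted from the complex of the two partners, that is 2.2 kcal/mol higher, in electronic energy in the gas phase.

Two further functionals remain, each on the basis set of the first shift. With B3LYP-D3(BJ)/def2-SVP as the reference, PBE0-D3(BJ)/def2-TZVP//B3LYP-D3(BJ)/def2-SVP moves the barrier, counted from the complex of the two partners, by no more than 0.7 kcal/mol, in electronic energy in the gas phase: the two values count as about the same. With B3LYP-D3(BJ)/def2-SVP as the reference, ωB97X-D/def2-TZVP//B3LYP-D3(BJ)/def2-SVP gives a barrier, counted from the complex of the two partners, that is 3.0 kcal/mol higher, in electronic energy in the gas phase.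

Now the barriers themselves, taken in the same order, with the geometry's own level at the head. Level after level on the same structures (the saddle point and the minima on both sides, from B3LYP-D3(BJ)/def2-SVP), the barrier in electronic energy above the complex of the two partners in the gas phase reads 13.2 kcal/mol at B3LYP-D3(BJ)/def2-SVP, 13.5 kcal/mol at B3LYP-D3(BJ)/def2-TZVP, 14.1 kcal/mol at M06-2X/6-311+G(d,p), 15.4 kcal/mol at M06-2X/def2-TZVP, 12.5 kcal/mol at PBE0-D3(BJ)/def2-TZVP and 16.2 kcal/mol at ωB97X-D/def2-TZVP.

One more question for these notes: how much energy separates the two minima at the ends of the path, level by level?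

The geometry's own level carries a reaction energy of -99.7 kcal/mol at B3LYP-D3(BJ)/def2-SVP in the gas phase, in electronic energy, between the minima at the two ends of the path. The same minima at the next level carry a reaction energy of -93.5 kcal/mol at B3LYP-D3(BJ)/def2-TZVP//B3LYP-D3(BJ)/def2-SVP in the gas phase, in electronic energy, between the minima at the two ends of the path. Next comes a reaction energy of -101.9 kcal/mol at M06-2X/6-311+G(d,p)//B3LYP-D3(BJ)/def2-SVP in the gas phase, in electronic energy, between the minima at the two ends of the path. Then there is a reaction energy of -100.1 kcal/mol at M06-2X/def2-TZVP//B3LYP-D3(BJ)/def2-SVP in the gas phase, in electronic energy, between the minima at the two ends of the path. The fifth level carries a reaction energy of -105.7 kcal/mol at PBE0-D3(BJ)/def2-TZVP//B3LYP-D3(BJ)/def2-SVP in the gas phase, in electronic energy, between the minima at the two ends of the path. The sixth carries a reaction energy of -102.8 kcal/mol at ωB97X-D/def2-TZVP//B3LYP-D3(BJ)/def2-SVP in the gas phase, in electronic energy, between the minima at the two ends of the path.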